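`FC(F)(F)[C:8]([CH:1]=[CH2:4])=[CH2:2].C/[N:7]=[CH:3]/C1OCCO1`

What happens to the barrier and to the transition state of this ring closure when the group on C3 changes from 1,3-dioxolan-2-yl to 4-pyridyl?

The reaction as drawn for the 1,3-dioxolan-2-yl member is `FC(F)(F)[C:8]([CH:1]=[CH2:4])=[CH2:2].C/[N:7]=[CH:3]/C1OCCO1>>C[N:7]1[CH2:4][CH:1]=[C:8](C(F)(F)F)[CH2:2][C@@H:3]1C1OCCO1`. The diene `[CH2:4]=[CH:1][C:8](=[CH2:2])C(F)(F)F` carries a trifluoromethyl group on C8 and is common to both members. Its partner is the imine `C/[N:7]=[CH:3]/C1OCCO1` in the 1,3-dioxolan-2-yl member and the imine `C/[N:7]=[CH:3]/c1ccncc1` in the 4-pyridyl member. Two bonds form, C2-C3 and C4-N7, and the six atoms N7, C4, C1, C8, C2 and C3 close a ring. In the same step C3-N7, C2-C8 and C1-C4 each drop to a single bond, and C8-C1 rises to a double bond. The one group that differs stands directly on C3, an atom that gains a bond, and C3 is bonded to N7, the atom that gains the other new bond.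

Two things are open. Does the barrier move at all with this exchange? And does the exchange show at C2-C3, the bond made at the substituted carbon, or also at C4-N7?

Unless something else is named, barriers are counted from the separated molecules and given in electronic energy, in the gas phase, at ωB97M-V/def2-TZVP//B3LYP-D3(BJ)/def2-SVP. The members are compared by their endo transition states, and the exo ones are left out. For this pair, going from the 1,3-dioxolan-2-yl member to the 4-pyridyl member lowers the barrier in electronic energy above the separated molecules at ωB97M-V/def2-TZVP//B3LYP-D3(BJ)/def2-SVP in the gas phase by 1.5 kcal/mol, from 23.6 kcal/mol to 22.1 kcal/mol.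

Now the transition state of each member. By bond order is meant the Wiberg bond order in the IAO basis, by charge the IAO charge, at B3LYP-D3(BJ)/def2-SVP. The transition state is early in both members. C3 bears the exchanged group, and the bond to ask about next is C2-C3. How long is it in each member? C2-C3 at the transition state of the 4-pyridyl member, 2.53 Å, is longer than that bond at the transition state of the 1,3-dioxolan-2-yl member, 2.17 Å. The other new bond closes at N7, the neighbour of C3. How long is C4-N7? C4-N7 at the transition state of the 1,3-dioxolan-2-yl member, 2.14 Å, is longer than that bond at the transition state of the 4-pyridyl member, 1.85 Å. Seen within one member at a time, C2-C3 and C4-N7 are about equally far along at the transition state of the 1,3-dioxolan-2-yl member. For the second imine, at the transition state of the 4-pyridyl member, C2-C3 is less advanced than C4-N7.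

The atoms of the new bonds also carry charge. What sits on C3, the atom with the exchanged group? The charge on C3 at the transition state of the 1,3-dioxolan-2-yl member, -0.01 e, and that at the transition state of the 4-pyridyl member, 0.01 e, are about the same. At N7, bonded to C3, the charge on N7 at the transition state of the 4-pyridyl member, -0.20 e, is more positive than that at the transition state of the 1,3-dioxolan-2-yl member, -0.28 e. At C2, the partner of C3 in the new bond, the charge on C2 at the transition state of the 4-pyridyl member, -0.32 e, is more negative than that at the transition state of the 1,3-dioxolan-2-yl member, -0.29 e.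

The step ends in the six-membered rings `C[N:7]1[CH2:4][CH:1]=[C:8](C(F)(F)F)[CH2:2][C@@H:3]1C1OCCO1` and `C[N:7]1[CH2:4][CH:1]=[C:8](C(F)(F)F)[CH2:2][C@H:3]1c1ccncc1`, each with a double bond between C1 and C8. As for the energy of these ends, the reaction energy in electronic energy between the separate, relaxed molecules of the two sides at ωB97M-V/def2-TZVP//B3LYP-D3(BJ)/def2-SVP in the gas phase for the 4-pyridyl member, -35.1 kcal/mol, is higher than that for the 1,3-dioxolan-2-yl member, -39.4 kcal/mol. Back at the barrier, the barrier in electronic energy above the separated molecules at B3LYP-D3(BJ)/def2-SVP in the gas phase for the 1,3-dioxolan-2-yl member, 15.0 kcal/mol, and that for the 4-pyridyl member, 14.6 kcal/mol, are about the same.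

Does the C2-C3 distance at the transition state go along with the barrier here?

In this pair the lower barrier in electronic energy above the separated molecules at ωB97M-V/def2-TZVP//B3LYP-D3(BJ)/def2-SVP in the gas phase goes with the longer C2-C3 distance at the transition state.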